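The bonds to make and break, read off `C[C:1](=[CH2:3])[CH:7]1N[C:5]1(N)[CH2:6]N>>C[C:1]([CH3:3])=[CH:7]N/[C:5](N)=[CH:6]\N`: C3-H6 forms, C6-H6 and C5-C7 break. The steps classed with this one are steps that start from one molecule, taken from two public data sets and computed anew; they share one pattern of bonds with it: a carbon-hydrogen bond forms, a carbon-carbon bond breaks, a carbon-hydrogen bond breaks, two carbon-carbon single bonds become double bonds and a carbon-carbon double bond becomes a single bond. For the class it counts which bonds change and which of them share an atom, nothing else in the molecule; no member has more than 10 non-hydrogen atoms. Now the atoms themselves. The reactant `[CH2:3]=[C:1](C)[CH:7]1N[C:5]1(N)[CH2:6]N` is an aziridine: a three-membered ring of C7, C5 and a nitrogen that carries one hydrogen. C7 bears one hydrogen and C1. C1 is an alkene carbon with a methyl group, and C3 is the methylene end of its double bond. C5 carries no hydrogen: it bears an amino group and C6. C6 bears a second amino group and two hydrogens, and H6 is one of these. H6 is the hydrogen that C6 gives up and C3 takes on. At the saddle point H6, C3, C1, C7, C5 and C6 form a ring of six atoms. C5-C7 is the carbon-carbon edge of the three-membered ring, and its loss leaves the ring nitrogen as the sole link between C7 and C5. C1-C7 rises to a double bond, C5-C6 rises to a double bond, and C3-C1 drops to a single bond. New in the open-chain product `C[C:1]([CH3:3])=[CH:7]N/[C:5](N)=[CH:6]\N`: C3 is a methyl group, C1 bears two methyl groups, C7 keeps one hydrogen beside the nitrogen, and C6 has one hydrogen beside its amino group. Measured from the minimum at the reactant end of the path, the two barriers share one level, B3LYP-D3(BJ)/def2-SVP, which also gave geometries and harmonic frequencies; the gas counts as ideal, 1 atm, 298.15 K; in this class one molecule passes through the saddle point. Three terms lead from the electronic barrier to the free energy of activation: zero-point energy, thermal enthalpy, and minus the temperature times the entropy, each as a change. In free energy the barrier of this step reads 45.5 kcal/mol, in electronic energy 48.6 kcal/mol: they differ by the correction, -3.1 kcal/mol. Counted over 41 of the class's steps, the correction has a median of -3.9 kcal/mol; the middle four fifths reach from -5.4 kcal/mol to -2.7 kcal/mol; the step told here lies inside that range. Taking 3.9 kcal/mol off the electronic barrier of each of these steps gave the one in free energy to within 1.5 kcal/mol in at least four cases in five: the margin to keep. Here: 44.7 kcal/mol with the median correction, 45.5 kcal/mol by the calculation: 0.8 kcal/mol apart, inside the margin. This step's electronic barrier is better taken from ωB97M-V/def2-TZVP, which on the same geometries gives 58.2 kcal/mol.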